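How high is the barrier of this step in each of our two kinds of calculation, and what should I allow for on a next step like it?

Let us begin by reading the groups off the drawing: `C[Si](C)(C)[C:9]#[N+:5][O-:8].C[C:1]1=[CH:2]C1>>C[Si](C)(C)[C:9]1=[N:5][O:8][C@@:1]2(C)C[C@@H:2]12`. The step drawn here, read from left to right, is a 1,3-dipolar cycloaddition of a nitrile oxide to an alkene.

Take the nitrile oxide from its carbon end. C9 carries a trimethylsilyl group and bears no hydrogen, and a triple bond joins it to N5. A single bond joins N5 to O8. As drawn, N5 has a formal positive charge and O8 a formal negative charge.

The alkene is a cyclopropene, a ring of three carbon atoms. Its double bond is C2-C1, and the third ring atom is an unlabelled methylene carbon joined to both C1 and C2. The two ends of the double bond differ: C1 carries a methyl group, and C2 carries one hydrogen.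

Now the changes between the labelled atoms. Two bonds form: C9-C2 joins the carbon of the nitrile oxide to the hydrogen-bearing end of the alkene, and O8-C1 joins its oxygen to the methyl-bearing end. C2-C1 drops to a single bond. C9-N5, a triple bond on the left, is drawn as a double bond on the right. At the saddle point, the reacting atoms form a ring of five atoms.

The product has a new five-membered ring of C9, N5, O8, C1 and C2, fused at C2-C1 to the three-membered ring. C1 now bears O8 beside its methyl group, C2 bears C9 beside its hydrogen, and N5 and O8 carry no formal charge.

Gas phase, electronic energies, barriers from the separated molecules; the geometries come from B3LYP-D3(BJ)/def2-SVP. The barrier of this step: 10.3 kcal/mol at B3LYP-D3(BJ)/def2-SVP; 14.6 kcal/mol at ωB97M-V/def2-TZVP; the move, +4.3 kcal/mol. Eight of ten of the 1,453 steps of its class computed alike show a move between +3.8 kcal/mol and +5.7 kcal/mol, with a median of +4.9 kcal/mol: this step lies inside that span. Add the class's median to a barrier at B3LYP-D3(BJ)/def2-SVP: in eight of ten or more of these steps the sum lay within 1.1 kcal/mol of the barrier at ωB97M-V/def2-TZVP; on a next step of the class allow for as much. Held against this step: the sum, 15.2 kcal/mol, lies 0.6 kcal/mol from the barrier at ωB97M-V/def2-TZVP, 14.6 kcal/mol: inside the allowance.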